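I look first at the bonds that change in this step. `[CoH:3]<-1(<-[C-]#[O+])(<-[P:1](C)(C)c2ccccc2)(<-[C-:2]#[O+])<-[CH:6](Cn2/c(=C\c3cc(OC)ccc3)c(=O)[nH]/c(=C\CC)c2=O)=[CH2:4]1>>[Co:3](<-[C-]#[O+])([C@@H:6]([CH3:4])Cn1c(=O)/c(=C/CC)[nH]c(/c1=C/c1cccc(c1)OC)=O)(<-[C-:2]#[O+])<-[P:1](c1ccccc1)(C)C`. C4-H3 forms, and Co3-H3 and Co3-C4 pass into an agostic contact. What happens here is an insertion of an alkene into a cobalt-hydrogen bond that gives the branched alkyl. Now I read the metal. An arrow in the drawing marks a ligand atom that lends electrons to the metal, and arrows from neighbouring carbons stand for one side-on hold. At the start Co3 carries dimethylphenylphosphine and two carbon monoxide ligands. I also find H3 on Co3, and the alkene C6-C4 held side-on, with C4 as its terminal carbon. C6 carries a methylene group, and that group ends on a six-membered ring with two ring nitrogens, two carbonyl groups, a methoxybenzylidene group and a propylidene group. The origin of structures and energies is the neural network potential OrbMol v2; OrbMol v2 aims to copy ωB97M-V/def2-TZVPD, and a small network taught at that level on similar steps corrected geometries and energies alike. One arrangement of the ligands was computed. No other reactive group of the molecule was tested. Just this one step of the cycle was computed. The complex was computed as a singlet throughout.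

The forecaster was given the drawing, the kind of step, the method and a note on the starting form, and no number. The forecaster reasoned that insertion cost the metal its hold on the alkene and repaid it only with a strong carbon-hydrogen bond, leaving an unsaturated alkyl. It judged that the electron-rich metal gripped the alkene firmly, while the carbonyl ligands kept the hydride fairly mobile. It reasoned that the alkene had to turn before C4 could approach H3, and that this turn added a real cost to an intrinsically easy hydride shift. It expected some crowding from P1, and further trouble from the large substituted methylene group on C6, which had to swing as C6 became a crowded secondary carbon on the metal. It judged the product slightly uphill, with the lost coordination and the branching offsetting the bond gain and an agostic methyl hydrogen softening the penalty. It pictured the saddle point as a tight three-centre arrangement with the hydrogen still mostly on the metal.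

I turn to the calculation now. I begin with the frame around the metal. At the start P1 stands beside H3 on Co3, and at the end it still stands beside H3. At the start the alkene lies across the line from Co3 to H3, and at the transition state it is still partly turned. How far has H3 travelled at the saddle point? At the saddle point C4-H3 is 1.63 Å, in the second minimum 1.16 Å. Co3-H3 runs from 1.47 Å through 1.49 Å in the transition structure to 1.74 Å. And what does C4 do on the metal? At the saddle point Co3-C4 reads 2.08 Å; it is 2.05 Å in the first minimum and 2.19 Å in the second minimum. At the saddle point Co3-C6 is 2.04 Å, in the second minimum 1.95 Å. What happens inside the alkene itself? C6-C4 goes from 1.40 Å through 1.41 Å at the saddle to 1.50 Å. I check the ligands too. At the transition state Co3-P1 measures 2.20 Å; it is 2.16 Å in the first minimum and 2.22 Å in the second minimum. At the saddle point Co3-C2 stands at 1.77 Å; it is 1.79 Å in the first minimum and 1.75 Å in the second minimum. What holds the metal at the end of the step? At the end H3 and C4 are held by Co3 in an agostic contact that is not drawn.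

Now I want the energy. The zero is the starting minimum, with gas-phase electronic energy. The climb comes to a barrier of 8.3 kcal/mol. One starting conformer stands behind the barrier. The step ends 1.2 kcal/mol below its start. I also note a return barrier of 9.5 kcal/mol. The electronic energies hold no zero-point energy, and a hydrogen moves in this step.

How did the forecast do on energy? For the barrier the forecast was 11.0 kcal/mol, 2.7 kcal/mol too high. The forecast of 3.0 kcal/mol for end minus start lay 4.2 kcal/mol too high. And how did it do on the geometry? The guess for C4-H3 at the saddle, 1.70 Å, came out 0.07 Å too long. The forecast of 1.54 Å for Co3-H3 in the transition structure was 0.05 Å too long. Which carbon ends on cobalt was set by the drawing and not found by the calculation.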